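In `CC[C:1]#[N+:7][CH2-:4]` an ethyl group sits on C1, and C1 is triply bonded to N7, which carries the formal positive charge. N7 is also bonded to C4, a methylene end that carries the formal negative charge and bears two hydrogens. C1 and C4 thus stand on either side of N7, and each of them is a reacting atom. In `CC[CH:2]=[C:5](C)C` the double bond joins C2 and C5. C2 bears an ethyl group and one hydrogen, while C5 bears two methyl groups and no hydrogen, so the two alkene carbons differ in what they carry.

The product is `CC[C:1]1=[N:7][CH2:4][C:5](C)(C)[C@H:2]1CC`. It holds a five-membered ring with one nitrogen and no formal charge. Reading the labels across the arrow, C1-C2 forms and C4-C5 forms, so two bonds form, each joining an end of the ylide to a carbon of the alkene. C2-C5 drops to a single bond. C1 keeps its ethyl group and is doubly bonded to N7 in the ring. C4 remains a methylene group, now bonded to N7 and C5. C5 has four carbon neighbours: its two methyl groups, C2 and C4. C2 is drawn as a stereocentre, with a hydrogen, its ethyl group, C1 and C5 around it. The two ethyl groups therefore stand on neighbouring ring atoms, C1 and C2.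

The step drawn here, read from left to right, is a 1,3-dipolar cycloaddition of a nitrile ylide to an alkene. Throughout, energies are given in electronic energy at B3LYP-D3(BJ)/def2-SVP in the gas phase and a barrier is counted from the complex of the two partners, unless something else is named. Here, the bond orders are of Wiberg's kind, in the IAO basis.

At C1 and C4, the two ends of the ylide, once 25% of the stretch of the path in which the bonds change lies behind, the electronic energy at B3LYP-D3(BJ)/def2-SVP in the gas phase has come to 12.5 kcal/mol above the complex of the two partners; C1-C2 measures 2.50 Å (bond order 0.14), C4-C5 measures 2.67 Å (0.13). Where does the transition state lie? The transition state comes at 36% of the stretch of the path in which the bonds change. How far have the bond changes come at the transition state? Judged by how far the bond changes have come at the transition state, 24% on average (under 40% early, over 60% late), the transition state is early; the per cent of the stretch says where it lies on the way, which is another measure. How high is the climb? The calculation gives a 13.5 kcal/mol barrier at B3LYP-D3(BJ)/def2-SVP in the gas phase, in electronic energy, above the complex of the two partners. Beside it stands a 15.6 kcal/mol barrier at ωB97M-V/def2-TZVP//B3LYP-D3(BJ)/def2-SVP in the gas phase, in electronic energy, above the complex of the two partners. The path runs in one stage.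

Next, at C2 and C5, once 73% of the stretch of the path in which the bonds change lies behind, the electronic energy at B3LYP-D3(BJ)/def2-SVP in the gas phase has come to 9.6 kcal/mol below the complex of the two partners; C1-C2 measures 2.04 Å (bond order 0.73), C4-C5 measures 1.97 Å (0.76). The path goes on beyond the point at 73% of that stretch: the energy there is still 51.7 kcal/mol above the minimum at the product end of the path. The calculation puts the whole step at a reaction energy of -61.3 kcal/mol at B3LYP-D3(BJ)/def2-SVP in the gas phase, in electronic energy, between the minima at the two ends of the path. B3LYP-D3(BJ)/def2-SVP puts this step's reaction energy too high: on the same geometries ωB97M-V/def2-TZVP gives -70.1 kcal/mol.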